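How high is the barrier for this step, `COC(=O)O[C@H]1C[C@H:2]2[N:8]=[N:1][C@@H:4]1[CH:5]=[N:7]2>>COC(=O)O[C@H]1C[CH:2]=[N:7][CH:5]=[CH:4]1.[N:1]#[N:8]`, and what does its transition state look like?

Seeing only these structures, the forecaster thought the bridge of N1 and N8 would be the weak link of the molecule. Let us read the drawing together, and then we can go on with that reasoning. C2 and C4 are the two bridgeheads, and three bridges of two atoms each run between them. One bridge is N8 and N1, joined by a double bond. Another is N7 and C5, also joined by a double bond, with N7 on C2 and C5 on C4. The third is a methylene carbon on C2 and, on C4, the carbon that bears the carbonate group. The step drawn here, read from left to right, is a retro-Diels-Alder loss of dinitrogen from the bridged adduct of an azine and an alkene or allene. On the product side, C4-N1 and N8-C2 break, and N1 and N8 leave as dinitrogen with a triple bond between them. C4-C5 and C2-N7 each rise to a double bond, and N7-C5 drops to a single bond. What remains is a six-membered ring holding one nitrogen.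

The forecaster reasoned that dinitrogen would be the most stable small fragment the molecule could release. The step should then run strongly downhill. With such a pull, the transition state should come early, well before the midpoint of bond cleavage. The carbonate group should sit too remote from the breaking bonds to change the barrier much. The forecaster judged that the barrier would be one at which the adduct could survive isolation yet lose nitrogen on gentle warming. The stretched C4-N1 and N8-C2 distances should stand only moderately beyond their bonded values at such an early transition state.

Now let us open the calculation, beginning with geometry. The calculation starts from C4-N1 at 1.52 Å at the reactant end of the path and N8-C2 at 1.51 Å. Between the two ends lies a saddle point with a single imaginary frequency of 499i cm-1. In that motion, C4-N1 makes up 54% of the stretching of the two breaking bonds in the imaginary mode, and N8-C2 makes up 46% of the stretching of the two breaking bonds in the imaginary mode. The geometry there holds C4-N1 at 1.86 Å at the transition state, and the forecast of 2.10 Å for C4-N1 was 0.24 Å too long. The other breaking bond comes in as N8-C2 at 1.78 Å; the forecast of 2.16 Å for N8-C2 was 0.38 Å too long. N8-C2 at the transition state, 1.78 Å, is shorter than C4-N1, 1.86 Å.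

Now the height of that saddle point. What follows is electronic energy at ωB97M-V/def2-TZVP on geometries from B3LYP-D3(BJ)/def2-SVP in the gas phase, with each barrier counted from the minimum at the reactant end of the path, wherever nothing else is named. The calculation gives a 10.2 kcal/mol barrier above the minimum at the reactant end of the path, in electronic energy at ωB97M-V/def2-TZVP//B3LYP-D3(BJ)/def2-SVP in the gas phase. The blind forecast of 20.0 kcal/mol for the barrier in electronic energy above the minimum at the reactant end of the path at ωB97M-V/def2-TZVP//B3LYP-D3(BJ)/def2-SVP in the gas phase was 9.8 kcal/mol too high. Over the whole step, the computed profile ends with a -37.3 kcal/mol reaction energy between the minima at the two ends of the path, in electronic energy at ωB97M-V/def2-TZVP//B3LYP-D3(BJ)/def2-SVP in the gas phase.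

Last, how far have the bonds come by the transition state? Charges are IAO charges and bond orders are Wiberg bond orders in the IAO basis, at B3LYP-D3(BJ)/def2-SVP. The two breaking bonds show a bond order of 0.56 for C4-N1 at the transition state and a bond order of 0.60 for N8-C2. Elsewhere in the frame stand a bond order of 1.25 for C4-C5, a bond order of 2.34 for N1-N8 and a bond order of 1.26 for C2-N7. Beside them stands a bond order of 1.58 for N7-C5. C4-N1 has covered 40% of the way to its product bond order, and N8-C2 has covered 35% of the way to its product bond order. The two breaking bonds have made 37% of their change in bond order on average, with a synchronicity of 0.94 at the transition state. At the transition state, C4-N1 and N8-C2 are about equally far along, and along the path the bonds change in one stage. The blind forecast that the transition state would be early holds: the saddle point is early.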